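In `O=c1o[c:8](-c2ccccc2)[cH:2][cH:7][cH:3]1.CS[C:1]#[CH:4]>>CS[C:1]1=[CH:4][C@H:3]2C(=O)O[C@:8]1(c1ccccc1)[CH:2]=[CH:7]2`, the bonds to be made are C3-C4 and C8-C1, and no bond breaks.

As drawn, from left to right, this step is a Diels-Alder reaction of a 2-pyrone with an alkyne.

Which atoms of the pyrone react? Its ring holds six atoms: the carbonyl carbon, the ring oxygen and the four carbons C8, C2, C7 and C3. C3 stands next to the carbonyl carbon and bears one hydrogen. C8 stands next to the ring oxygen and bears the phenyl group. C2 and C7 lie between them, each with one hydrogen. The reacting ends of this four-carbon chain are C3 and C8.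

Which atoms of the alkyne react? Both carbons of its triple bond do. C1 bears the methylthio group and C4 bears one hydrogen. C4 bonds to C3, and C1 bonds to C8.

What becomes of the bonds already present? Drawn with alternating bonds, the pyrone has double bonds at C2-C8 and C3-C7 and a single bond at C7-C2. C2-C8 drops to a single bond, C3-C7 drops to a single bond, and C7-C2 rises to a double bond. C4-C1 goes from a triple bond to a double bond.

What is new in the product? A six-membered carbon ring C3, C4, C1, C8, C2, C7 has closed, and C3 and C8 are now bridgeheads. Three two-atom bridges link them: C4-C1, C7-C2, and the carbonyl carbon with the ring oxygen. C3 now bears C4 and C8 now bears C1.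

Geometries from B3LYP-D3(BJ)/def2-SVP; on them electronic energies in the gas phase, barriers from the separated molecules.

This step's barrier reads 21.3 kcal/mol at M06-2X/def2-TZVP and 20.6 kcal/mol at ωB97M-V/def2-TZVP, a move by -0.7 kcal/mol.

Among the 77 steps of its class computed alike the median move is -0.6 kcal/mol; between -0.9 kcal/mol and +0.1 kcal/mol lie eight of ten: this step lies inside that span.

What to allow for on a next step of this class computed alike: 0.7 kcal/mol around the barrier at M06-2X/def2-TZVP with the class's median added, as in eight of ten or more of these steps.

On this step itself 21.3 kcal/mol with the median added gives 20.7 kcal/mol, 0.1 kcal/mol from the 20.6 kcal/mol at ωB97M-V/def2-TZVP: within that allowance; taken as it is, the barrier at M06-2X/def2-TZVP misses that at ωB97M-V/def2-TZVP by 0.7 kcal/mol; this step is itself among the 77 steps counted.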